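The methoxymethyl member: `C[Si](C)(C)[N:3]=[N+:9]=[N-:1].COC[CH:8]=[CH2:5]>>COC[C@H:8]1[N:1]=[N:9][N:3]([Si](C)(C)C)[CH2:5]1`

The nitro member: `C[Si](C)(C)[N:3]=[N+:9]=[N-:1].O=[N+]([O-])[CH:8]=[CH2:5]>>C[Si](C)(C)[N:3]1[N:9]=[N:1][C@H:8]([N+](=O)[O-])[CH2:5]1`

As drawn, from left to right, either reaction is a 1,3-dipolar cycloaddition of an azide to an alkene.

What stays the same in both: the azide is trimethylsilyl azide, a chain of three nitrogens N3, N9 and N1, with the trimethylsilyl group on N3 and the formal positive charge on N9. The alkene is terminal in both, with a methylene end C5 double-bonded to C8, which carries one hydrogen and the varied group. The bond changes are shared too. Two bonds form, N3-C5 and N1-C8, so the two end nitrogens of the azide close onto the two alkene carbons. N3-N9 drops to a single bond and C5-C8 drops to a single bond; nothing breaks outright as drawn.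

Now the difference. In the methoxymethyl member the alkene is allyl methyl ether: C8 bears a methylene carbon, which holds the oxygen of a methyl ether. In the nitro member the alkene is nitroethene: C8 bears the nitro group through its nitrogen. So the one changed group sits directly on C8, an atom that gains a bond. Each product is a triazoline, a five-membered ring of N3, N9, N1, C8 and C5, with N9 double-bonded to N1, the trimethylsilyl group on N3, and the methoxymethyl or nitro group on C8.

Gaps of 1.0 kcal/mol or less are left uncalled; both media use one set of geometries, optimised in the gas phase; for either member a barrier is the height above the separated molecules; all barriers here are electronic energies from one level, B3LYP-D3(BJ)/def2-SVP.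

The barriers in the gas phase are 16.6 kcal/mol for the methoxymethyl member and 11.0 kcal/mol for the nitro member: the two lie 5.6 kcal/mol apart, and the nitro member has the lower barrier.

In a conductor-like polarizable continuum model of acetonitrile the calculation gives 17.8 kcal/mol for the methoxymethyl member and 11.7 kcal/mol for the nitro member, a gap of 6.1 kcal/mol with the nitro member as the lower.

From the gas phase to the conductor-like model of acetonitrile the methoxymethyl member's barrier moves by +1.2 kcal/mol and the nitro member's by +0.7 kcal/mol; with its sign, as the nitro member's barrier less the methoxymethyl member's, the gap reads -5.6 kcal/mol and then -6.1 kcal/mol: a move of 0.5 kcal/mol.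

Among 490 counted pairs that 505 reactions of the class form, the same change of medium moves a barrier by 1.4 kcal/mol in the median and a pair's gap by 0.5 kcal/mol, sizes without sign; eight of ten gaps move by 1.1 kcal/mol or less; of the 278 pairs whose gap is called in the gas phase, the order in the conductor-like model of acetonitrile is the same in 228, the reverse in none and too close to call in 50; this pair is one of those counted.

Where a further pair of the class comes in, what the gap is in the gas phase serves as the estimate in the conductor-like model of acetonitrile, and eight of ten stay within 1.1 kcal/mol of that; a barrier by itself moves by 1.4 kcal/mol in the median, at least twice as far as a gap (0.5 kcal/mol); what is counted is what the change of medium does to a pair's gap, not the error of the continuum model.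

This pair's own move of the gap, 0.5 kcal/mol, lies within the 1.1 kcal/mol that covers eight cases of ten; the order of the two holds, with the nitro member the lower in the gas phase as in the conductor-like model of acetonitrile.

How often such an estimate holds was counted on some computed cases of the class; for further cases it may hold less often.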